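How far along its path does the saddle point of this step lie, and where does that place the step among the others of its class?

At the reactant end of the path every bond is as drawn in `CC(C)=[N+]=[N-]` and `COC(=O)C#N`. The step as a whole is `C[C:3](C)=[N+:8]=[N-:6].COC(=O)[C:5]#[N:2]>>COC(=O)[C:5]1=[N:2][N:6]=[N:8][C:3]1(C)C`. The step drawn here, read from left to right, is a 1,3-dipolar cycloaddition of a diazo compound to a nitrile.

The answer starts from the atoms that take part. In the diazo compound, C3 is the diazo carbon. It carries two methyl groups and no hydrogen, and a double bond joins it to N8. N8 is the central nitrogen and bears a formal positive charge. N6 is the terminal nitrogen, bears a formal negative charge and is joined to N8 by a double bond. The two methyl groups are the only substituents on this three-atom unit.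

In the nitrile, C5 is the cyano carbon and N2 the cyano nitrogen, and a triple bond joins them. C5 carries the methyl ester group through its carbonyl carbon, and that carbon also bears the methoxy group. N2 carries no substituent.

Two bonds form in this step: C3-C5 joins the diazo carbon to the cyano carbon, and N6-N2 joins the terminal nitrogen to the cyano nitrogen. No bond breaks. C3-N8 drops to a single bond, and C5-N2 drops to a double bond. N8-N6 is drawn as a double bond in both the reactant and the product. At the saddle point the reacting atoms C3, N8, N6, N2 and C5 form a ring of five atoms.

The product is `COC(=O)[C:5]1=[N:2][N:6]=[N:8][C:3]1(C)C`, and neither formal charge remains in it. Its ring has five members, two carbon atoms and three nitrogen atoms, in the sequence C3, C5, N2, N6, N8. In the product C3 is bonded to two methyl carbons, to N8 and to C5, and it carries no hydrogen. C5 still bears the methyl ester group and is joined to N2 by a double bond.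

How far a bond has come means the share that it has made of its change in Wiberg bond order between the path's two ends; energies are electronic, at B3LYP-D3(BJ)/def2-SVP, in the gas phase, counted from the complex of the two partners. 15.1 kcal/mol is the barrier, -11.6 kcal/mol the reaction energy. The saddle point has C3-C5 at 2.07 Å (bond order 0.38) and N6-N2 at 2.40 Å (bond order 0.22). At the saddle point the two forming bonds have come 30% of their way on the mean; its class, 53 steps computed alike, has a median of 33%, with eight of ten from 28% to 37%: this step lies inside that span. Of these steps the half with a reaction energy of -10.0 kcal/mol or under has its saddle points at a median of 31%, the other half at 36%: in this class the bonds have come less far at the saddle points of the more downhill steps; this step is of the more downhill half. Its class beside two others computed alike, in the order of their median reaction energies; each gives that median and the median of how far the bonds have come at the saddle points: a 1,2-shift of hydrogen in a singlet carbene, 127 steps: -55.2 kcal/mol, 48%; a gas-phase addition of the O-H bond of a single water or alcohol molecule across a carbonyl oxide, 45 steps: -31.3 kcal/mol, 27%; this step's class, 53 steps: -10.0 kcal/mol, 33%. In 55 of every 100 steps of this step's class the bond that stands in C3-C5's place is further along at the saddle point than the one in N6-N2's, in 0 the other way round; in 45 the two are level or no call can be made; in this step C3-C5 is the further along. Within 5 points of the median of this step's class: there lie eight of ten or more of its steps, and so much a next step of the class has to allow for; less far the more downhill that next step is. This step's reaction energy is better taken from ωB97M-V/def2-TZVP, which on the same geometries gives -18.7 kcal/mol. At ωB97M-V/def2-TZVP the median reaction energy for this step's class would be about -15 kcal/mol in place of -10.0 kcal/mol.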